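What hangs on the reacting atoms in `[CH2:5]=[O+:3][O-:4].C1CC([CH:2]=[CH2:7])C1>>C1CC([C@@H:2]2[O:4][O:3][CH2:5][CH2:7]2)C1` is plain from the drawing: a cyclobutyl group and one hydrogen on C2, two hydrogens on C7, and two hydrogens on C5. As drawn, from left to right, this step is a 1,3-dipolar cycloaddition of a carbonyl oxide to an alkene. On the left stands the carbonyl oxide `[CH2:5]=[O+:3][O-:4]`, a chain of three heavy atoms: C5 is doubly bonded to O3, which carries the positive charge, and O3 is singly bonded to O4, which carries the negative charge. Beside it stands the alkene `[CH2:7]=[CH:2]C1CCC1`, whose double bond is C7-C2. On the right stands `C1CC([C@H:2]2[CH2:7][CH2:5][O:3][O:4]2)C1`, one neutral molecule with a five-membered ring made of C2, O4, O3, C5 and C7. C5-C7 and O4-C2 are the new bonds. C5-O3 drops to a single bond, and C7-C2 drops to a single bond. C2, now bonded to O4, is a stereocentre as drawn.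

All energies are electronic energies in the gas phase; both levels are run on one set of geometries, from B3LYP-D3(BJ)/def2-SVP; reaction energies are differences between the separate, relaxed molecules of the two sides. At B3LYP-D3(BJ)/def2-SVP this step's reaction energy is -70.1 kcal/mol; at B3LYP-D3(BJ)/def2-TZVP it is -62.7 kcal/mol: a shift of +7.4 kcal/mol. Among the 241 steps counted for this class, the median shift is +7.1 kcal/mol and eight of ten fall between +6.5 kcal/mol and +8.1 kcal/mol; among those counted, this step lies inside that span. For a further step in this class, add 7.1 kcal/mol to the value at B3LYP-D3(BJ)/def2-SVP, and the result estimates that step's reaction energy at B3LYP-D3(BJ)/def2-TZVP, with a margin of 1.0 kcal/mol (how far that span reaches from its median); the margin tells how well the one level can stand in for the other in this class, not how accurate either is. This step by the rule: -70.1 kcal/mol plus 7.1 kcal/mol comes to -63.0 kcal/mol; the calculation at B3LYP-D3(BJ)/def2-TZVP has -62.7 kcal/mol; the difference, 0.3 kcal/mol, is inside the margin. B3LYP-D3(BJ)/def2-TZVP puts this step's reaction energy too high: on the same geometries ωB97M-V/def2-TZVP gives -73.1 kcal/mol.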